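`O=[N+]([O-])c1cccc(/[CH:2]=[CH:6]\[O:5][CH2:1][C:9]#[CH:4])c1`

The ring in which the bonds change has six atoms, C2, C6, O5, C1, C9 and C4, and the step as drawn is `O=[N+]([O-])c1cccc(/[CH:2]=[CH:6]\[O:5][CH2:1][C:9]#[CH:4])c1>>O=[N+]([O-])c1cccc([C@H:2]([CH:4]=[C:9]=[CH2:1])[CH:6]=[O:5])c1`.

As drawn, from left to right, this step is a propargyl Claisen-type [3,3]-sigmatropic rearrangement to an allene.

Left side, one molecule: an enol ether, with the alkene C2-C6 drawn Z and O5 on C6, O5 also carrying a propargyl group, C1 its methylene carbon and C9-C4 its terminal triple bond. Right side, again one molecule: an aldehyde, C6 its carbonyl carbon and O5 its oxygen, and an allene running C4, C9, C1, with C1 as the terminal methylene end. Among the carbons of the ring, only C2 carries anything beyond hydrogen, and that is a phenyl group with a nitro group meta to the attachment point.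

C2-C4 forms, joining the two ends of the chain, and that bond is new on the product side. O5-C1 breaks, so the propargyl unit is gone from oxygen and hangs from C2 through its other end. C6-O5 rises to a double bond, and C2-C6 drops to a single bond. C1-C9 rises to a double bond, while C9-C4, triple on the left, is double on the right. C2, an alkene carbon on the left, is a stereocentre on the right, drawn as one enantiomer.

Throughout this class one molecule becomes another; the two reaction energies told here are taken between the reactant and the product, each at its lowest located minimum, as the product side's energy less the reactant side's; the geometries, the harmonic frequencies and the energies all come from one level, B3LYP-D3(BJ)/def2-SVP in the gas phase. The correction of this step is -1.1 kcal/mol: its reaction energy is -18.2 kcal/mol in electronic energy and -19.3 kcal/mol with zero-point energy. The correction is a change in zero-point energy, the energy that every vibration keeps even at absolute zero: as many molecules leave as entered, and what changes is how stiff the vibrations are. Whatever the class, over 14,077 computed steps in which one molecule becomes another, the largest with 26 non-hydrogen atoms, the median correction is 0.0 kcal/mol, four in five from -0.9 kcal/mol to +1.8 kcal/mol; for a step whose class is not counted, that gives: the electronic reaction energy as it stands, margin 1.8 kcal/mol. Within the class, over 197 counted steps, the correction has its median at -0.9 kcal/mol; -1.2 kcal/mol to -0.3 kcal/mol holds four of five; this step lies inside that range. The class's rule gives a further step's reaction energy with zero-point energy as its electronic reaction energy less 0.9 kcal/mol, give or take 0.6 kcal/mol, as far as that range reaches from the median; a margin here is on the correction alone, not on the reaction energy's own accuracy. On this step the coarser rule adds nothing: -18.2 kcal/mol against -19.3 kcal/mol computed, 1.1 kcal/mol apart, inside the coarser rule's margin of 1.8 kcal/mol. With the class's median instead, -18.2 kcal/mol less 0.9 kcal/mol makes -19.1 kcal/mol, 0.2 kcal/mol away from the computed -19.3 kcal/mol, inside the class's margin of 0.6 kcal/mol; of the two the class's rule lands nearer.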